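Drawn as `c1ccc(/[N:7]=[CH:6]/[O:2][c:8]2ccccc2)cc1>>c1ccc([N:7]([CH:6]=[O:2])[c:8]2ccccc2)cc1`, the step has a short chain of reacting atoms at the centre of its reactant: C8 is joined to O2, O2 to C6, and C6 to N7. C8 belongs to a phenyl ring, and N7 carries a phenyl ring of its own. C6 stands between the oxygen and the nitrogen and bears one hydrogen. The double bond of the reactant lies between C6 and N7, and as drawn O2 and the phenyl ring on N7 stand on opposite sides of it. Neither ring carries a substituent, so the two rings differ as drawn in the atom that each is attached to.

What is different on the product side? There N7 bears both phenyl rings as well as C6, while O2 is attached to C6 alone, by a double bond. C6 keeps its hydrogen, and the product is an amide with a formyl group on nitrogen. Both sides hold the same atoms: one molecule goes in, one comes out, and no second reagent is drawn. The ring bearing C8 is therefore the group that changes its attachment: it leaves O2 and arrives at N7. These two atoms share C6 as a neighbour. The double bond that stood between C6 and N7 in the reactant stands between C6 and O2 in the product. The hydrogen on C6 and the phenyl ring on N7 take no part in the bond changes as drawn. The structures show the two ends of the step; they do not show the height of the saddle point between them. How high does it stand?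

Each number in a solvent rests on single points at the gas-phase geometries, in electronic energy at B3LYP-D3(BJ)/def2-SVP, and is set against the gas phase; the barrier is counted from the minimum at the reactant end of the path; up to 0.5 kcal/mol counts as about the same. In the calculation, the passage of C8 from O2 to N7 has a barrier of 44.4 kcal/mol in the gas phase. Acetonitrile lowers the barrier by 1.3 kcal/mol in the conductor-like model and lowers it by 1.6 kcal/mol in SMD. Toluene lowers the barrier by 0.7 kcal/mol in the conductor-like model and lowers it by 0.9 kcal/mol in SMD. Acetonitrile leaves the barrier 0.6 kcal/mol below where toluene leaves it, both in the conductor-like model. By charge is meant the IAO charge. The labelled atoms are the oxygen O2, the hydrogen-bearing carbon C6, the nitrogen N7 and the ring carbon C8, and at them C8-N7 forms, C8-O2 breaks, O2-C6 rises to a double bond and C6-N7 drops to a single bond. Signs aside, the labelled atoms bear about as much charge at the transition state as at the reactant end of the path. Of every 100 steps computed alike whose labelled atoms bear about as much charge, signs aside, at the transition state, acetonitrile in the conductor-like model lowers the barrier in 46, leaves it about the same in 36 and raises it in 18: this step is one of the 46 with the lower barrier; in SMD acetonitrile lowers this step's barrier.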